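On seeing `CC(=O)[C@@H:4]([CH2:2]C(C)C)[O:3][CH:9]=[O:1]>>CC(=O)/[CH:4]=[CH:2]/C(C)C.[O:3]=[CH:9][OH:1]` the forecaster pictured one closed loop of electrons running through a single ring of six atoms. The step drawn here, read from left to right, is an ester pyrolysis (syn elimination of an acid from a carboxylic or carbonic ester). We stay with the drawing for a moment. C4 carries the acetyl group, the formate oxygen O3 and one hydrogen, and its neighbour C2 carries H2, a second hydrogen and an isopropyl group. The formate carbon C9 sits between O3 and the carbonyl oxygen O1. To reach the products, H2-C2 breaks, H2-O1 forms and C4-O3 breaks, while C2-C4 rises to a double bond. In the formate unit O3-C9 rises to a double bond and C9-O1 drops to a single bond, and formic acid leaves as a neutral molecule.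

The forecaster reasoned that O1 would reach back over the chain to take H2 from C2. It thought that the acetyl group would conjugate with the new double bond and that some of this gain should already be felt at the transition state. The forecaster argued that the same carbonyl would pull electron density from C4 and that this should disfavour the partial positive charge expected there. The forecaster judged that the s-cis arrangement would add a little to the barrier. From these opposing effects the forecaster inferred a single figure for the barrier. The forecaster expected H2 to stand a bit past the midpoint of its journey, with H2-C2 stretched and H2-O1 the shorter of the two. It expected C4-O3 to be long by then. The forecaster concluded that the transition state would be central overall, neither clearly early nor clearly late.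

Now we turn to the calculation, and we fix the convention at the outset: energies are given in electronic energy at ωB97M-V/def2-TZVP//B3LYP-D3(BJ)/def2-SVP in the gas phase and a barrier is counted from the reactant at its lowest located minimum, unless something else is named. How high is the pass? The calculation gives a 52.7 kcal/mol barrier at ωB97M-V/def2-TZVP//B3LYP-D3(BJ)/def2-SVP in the gas phase, in electronic energy, above the reactant at its lowest located minimum. The blind forecast of 44.0 kcal/mol for the barrier in electronic energy above the reactant at its lowest located minimum at ωB97M-V/def2-TZVP//B3LYP-D3(BJ)/def2-SVP in the gas phase was 8.7 kcal/mol too low. For the whole step the computed value is a 14.8 kcal/mol reaction energy at ωB97M-V/def2-TZVP//B3LYP-D3(BJ)/def2-SVP in the gas phase, in electronic energy, between the separate, relaxed molecules of the two sides.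

Let us look at the geometry, beginning with the bond that gives up H2. The structure opens with H2-C2 measuring 1.10 Å at the reactant end of the path and reaches H2-C2 measuring 1.26 Å at the transition state. The forecast of 1.38 Å for H2-C2 was 0.12 Å too long. On the oxygen side of the moving hydrogen we find H2-O1 measuring 1.38 Å. The forecast of 1.25 Å for H2-O1 was 0.13 Å too short. In the finished formic acid the optimised structure has H2-O1 measuring 1.00 Å at the product end of the path. We move along the ring to the carbon-oxygen bond. It opens with C4-O3 measuring 1.45 Å at the reactant end of the path and reaches C4-O3 measuring 2.07 Å at the transition state. Around C2-C4 the saddle point has an angle H2-C2-C4-O3 of -2° at the transition state.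

For the bonds and atoms from here on, by bond order is meant the Wiberg bond order in the IAO basis, by charge the IAO charge, at B3LYP-D3(BJ)/def2-SVP. Going round the ring we write down a bond order of 1.34 for C2-C4 at the transition state, a bond order of 1.45 for O3-C9 and a bond order of 1.48 for C9-O1. The bond order of C4-O3 at the transition state, 0.32, is smaller than that of H2-C2, 0.51. What about the charges? H2 carries a charge of 0.14 e on H2 at the reactant end of the path and then a charge of 0.27 e on H2 at the transition state. O3 carries a charge of -0.34 e on O3 at the reactant end of the path and then a charge of -0.48 e on O3 at the transition state.

How far has each bond come? H2-C2 stands at 46% of its change in bond order, and H2-O1 stands at 42% of its change in bond order. H2-C2 and H2-O1 are about equally far along at the transition state. C4-O3 stands at 64% of its change in bond order at the transition state. Along the path the bonds change in one stage. On average the three forming and breaking bonds stand at 51% of their change in bond order at the transition state. The blind forecast that the transition state would be central holds: the saddle point is central.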